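What does the step `CC(C)(C)[B@H-:8](C)[N+:3](C)=[CH2:2]>>CC(C)(C)[B:8](C)[N:3](C)[CH3:2]` take in bonds, with H8-C2 to be made and B8-H8 to be broken, and what margin does it give for a further step of its class?

As drawn, from left to right, this step is a hydride shift from boron to carbon in the Lewis adduct of a borane and an imine. The step starts from the Lewis adduct of the borane and the imine, and the B-N bond stays; the saddle point and the path are computed here for that adduct alone, in the gas phase.

H8-C2 is the new bond on the product side, and B8-H8 is gone: H8 passes from B8 to C2. C2-N3 drops to a single bond. On the reactant side, B8 carries H8, a methyl group, a tert-butyl group and N3, and it bears a formal negative charge. N3 carries a methyl group and bears a formal positive charge, and C2 is a methylene end doubly bonded to N3. The product is a neutral molecule with no formal charges. Its B8 has three substituents: the methyl group, the tert-butyl group and N3. Its N3 also has three: B8 and two methyl groups, one of which is C2, now holding the former H8 as its third hydrogen.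

One set of geometries, optimised at B3LYP-D3(BJ)/def2-SVP, serves both levels; the energies are electronic, in the gas phase; reaction energies are differences between the reactant and the product, each at its lowest located minimum. The reaction energy of this step is -29.7 kcal/mol at B3LYP-D3(BJ)/def2-SVP, -28.3 kcal/mol at B3LYP-D3(BJ)/def2-TZVP: a shift of +1.4 kcal/mol. Within the class, over 108 counted steps, the shift has its median at +1.3 kcal/mol; +0.9 kcal/mol to +1.6 kcal/mol holds eight of ten; this step is among those counted and lies inside that span. On a further step of the class, the class's rule gives that step's reaction energy at B3LYP-D3(BJ)/def2-TZVP as the one at B3LYP-D3(BJ)/def2-SVP plus 1.3 kcal/mol, allowing 0.4 kcal/mol, that span's farthest reach from its median; it is the shift's spread that the margin measures: how near either level comes to the true value is another matter. For this step the rule yields -29.7 kcal/mol plus 1.3 kcal/mol, that is -28.4 kcal/mol, where B3LYP-D3(BJ)/def2-TZVP gives -28.3 kcal/mol; the two values lie 0.1 kcal/mol apart, inside the margin; taken over unchanged, the value at B3LYP-D3(BJ)/def2-SVP would lie 1.4 kcal/mol from the one at B3LYP-D3(BJ)/def2-TZVP.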